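Look at the reactant as drawn, `COC(OC)/[CH:7]=[CH:6]\[O:9][CH2:1][CH:8]=[CH2:2]`, and ask what sits on the reacting atoms. O9 is an ether oxygen. On one side it carries the allyl group, made of C1, C8 and C2. On the other side it carries a vinyl group, made of C6 and C7, with the cis arrangement at that double bond. C7 bears a carbon with two methoxy groups. C2 is a plain methylene end, and C1 and C8 carry only hydrogen besides their chain neighbours.

Now compare with the product, `COC(OC)[C@@H:7]([CH2:2][CH:8]=[CH2:1])[CH:6]=[O:9]`. What has to happen? C7-C2 forms. O9-C1 breaks. C6-O9 rises to a double bond, and you find an aldehyde there in the product. C1-C8 rises to a double bond. C7-C6 drops to a single bond, and C8-C2 drops to a single bond. At the transition state the reacting atoms form a ring of six atoms, a chair.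

What would you expect from the structures alone? A forecaster who saw no number reasoned that a shift of this kind passes through a single cyclic transition state, so the path should run in one stage. It mistakenly reasoned that the oxygen-bearing group on C7 should stabilise partial positive character there (this acetal's oxygens lie beyond a saturated carbon and withdraw inductively), and from that premise it guessed that the breaking of the carbon-oxygen bond should run ahead of the making of the carbon-carbon bond. The forecaster thought the group on C7 would bring the barrier below that of the bare parent ether. The forecaster judged the reaction clearly downhill because of the new carbonyl group, yet it reasoned that the forming bond should still be incomplete at the top, and it guessed a central transition state.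

Now walk along the path with me. Two conventions come before any number. On energies: barriers are counted from the minimum at the reactant end of the path; unless something else is named they are given in electronic energy, in the gas phase, at B3LYP-D3(BJ)/def2-SVP. On bonds: the charges are IAO charges and the bond orders are of Wiberg's kind, in the IAO basis.

Where do the two chain ends and the ether bond stand on the way up? In the calculation, at 26% of the stretch of the path in which the bonds change the electronic energy at B3LYP-D3(BJ)/def2-SVP in the gas phase is 22.0 kcal/mol above the minimum at the reactant end of the path, with C7-C2 at 2.50 Å (bond order 0.15), O9-C1 at 1.74 Å (0.65).

How high is the top? The computed path passes over a barrier in electronic energy above the minimum at the reactant end of the path at B3LYP-D3(BJ)/def2-SVP in the gas phase that comes to 24.7 kcal/mol. Beside it stands a barrier in electronic energy above the minimum at the reactant end of the path at ωB97M-V/def2-TZVP//B3LYP-D3(BJ)/def2-SVP in the gas phase that comes to 30.4 kcal/mol. On the height, the blind forecast of 27.0 kcal/mol for the barrier in electronic energy above the minimum at the reactant end of the path at B3LYP-D3(BJ)/def2-SVP in the gas phase came out 2.3 kcal/mol too high.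

Where on the path is that top? The transition state comes at 40% of the stretch of the path in which the bonds change. The blind forecast that the transition state would be central holds: judged by how far the bond changes have come, the transition state is central.

Which of the two bonds has come further there? O9-C1 is further along than C7-C2 at the transition state. Turning to the sequence over the whole path: the blind forecast that O9-C1 would change before C7-C2 along the path has the numbers leaning in its favour: they put O9-C1 ahead, though not by enough on every measure for a firm call.

Is there any stop on the way? The forecast that the path would run in one stage holds: the path runs in one stage.

Finally, look at the product end, where C7 and C2 have come together and O9 has let go of C1: at 99% of the stretch of the path in which the bonds change the electronic energy at B3LYP-D3(BJ)/def2-SVP in the gas phase is 4.7 kcal/mol below the minimum at the reactant end of the path, with C7-C2 at 1.66 Å (bond order 0.89), O9-C1 at 2.46 Å (0.04).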